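A: Two bonds have to form in `CCOC(=O)/[CH:1]=[CH:9]/[CH:5]=[CH:7]/COC[CH:4]=[CH2:2]>>CCOC(=O)[C@@H:1]1[CH2:2][C@H:4]2COC[C@@H:7]2[CH:5]=[CH:9]1`: C7-C4 and C1-C2. C5-C9 rises to a double bond, and C7-C5, C9-C1 and C4-C2 each drop to a single bond.

B: Walk me through the reactant. Which atoms carry what?

A: C9-C1 and C7-C5 are the two double bonds of the conjugated chain, with C5-C9 as the single bond between them. The ester group stands on C1. C7 carries a chain of methylene, oxygen and methylene that ends on C4, and C2 is the methylene end of the alkene C4-C2.

B: And what does the product look like?

A: It holds a six-membered ring of carbons fused to a five-membered ring with the oxygen in it. The ester group stays on its carbon. As drawn, from left to right, this step is an intramolecular Diels-Alder reaction.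

B: What shape does the saddle point have?

A: Trans, and s-cis at the carbonyl group on C1.

B: Then the open questions. How high is the barrier, and which barrier do we mean? How far does the number move from one kind of energy to the next?

A: We start from a convention. Unless something else is named, an energy here is an electronic energy at ωB97M-V/def2-TZVP on geometries from B3LYP-D3(BJ)/def2-SVP in the gas phase, and a barrier is counted from the reactant at its lowest located minimum. In the calculation the step faces a barrier in electronic energy above the reactant at its lowest located minimum at ωB97M-V/def2-TZVP//B3LYP-D3(BJ)/def2-SVP in the gas phase that comes to 25.6 kcal/mol.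

B: That is the bare electronic energy. What happens with the zero-point energy added?

A: The step then has a barrier in electronic energy with zero-point energy above the reactant at its lowest located minimum at ωB97M-V/def2-TZVP//B3LYP-D3(BJ)/def2-SVP in the gas phase that comes to 26.6 kcal/mol.

B: Enthalpy?

A: Next comes a barrier in enthalpy above the reactant at its lowest located minimum at ωB97M-V/def2-TZVP//B3LYP-D3(BJ)/def2-SVP in the gas phase that comes to 25.3 kcal/mol.

B: Now free energy, and tell me what you mean by it.

A: The free energy of activation is the gap in Gibbs energy between the saddle point and the reactant, the quantity that enters a rate constant. The calculation has a barrier in free energy (harmonic, 1 atm) above the reactant at its lowest located minimum at ωB97M-V/def2-TZVP//B3LYP-D3(BJ)/def2-SVP in the gas phase that comes to 29.4 kcal/mol.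

B: What about the treatment of the low modes?

A: With the other treatment, the step shows a barrier in free energy (low modes after Grimme, 1 atm) above the reactant at its lowest located minimum at ωB97M-V/def2-TZVP//B3LYP-D3(BJ)/def2-SVP in the gas phase that comes to 28.4 kcal/mol.

B: That leaves the standard state. What do the two treatments give there?

A: The harmonic route gives a barrier in free energy (harmonic, 1 M) above the reactant at its lowest located minimum at ωB97M-V/def2-TZVP//B3LYP-D3(BJ)/def2-SVP in the gas phase that comes to 29.4 kcal/mol. The other route gives a barrier in free energy (low modes after Grimme, 1 M) above the reactant at its lowest located minimum at ωB97M-V/def2-TZVP//B3LYP-D3(BJ)/def2-SVP in the gas phase that comes to 28.4 kcal/mol.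

B: Where does the step lead?

A: The step has a reaction energy of -37.5 kcal/mol in electronic energy between the minima at the two ends of the path at ωB97M-V/def2-TZVP//B3LYP-D3(BJ)/def2-SVP in the gas phase. The path shows a reaction energy of -32.9 kcal/mol in electronic energy between the minima at the two ends of the path at B3LYP-D3(BJ)/def2-SVP in the gas phase.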